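The isopropyl member: `CC(C)[C:7]([CH:6]=[CH2:9])=[O:8].C1[CH:4]=[CH:3]1>>CC(C)[C:7]1=[CH:6][CH2:9][C@H:4]2C[C@H:3]2[O:8]1`

The vinyl member: `C=C[C:7]([CH:6]=[CH2:9])=[O:8].C1[CH:4]=[CH:3]1>>C=C[C:7]1=[CH:6][CH2:9][C@@H:4]2C[C@@H:3]2[O:8]1`

Read from left to right, both reactions drawn here are of one class: each is a hetero-Diels-Alder reaction of a heterodiene with an alkene.

One group is changed between the two: the substituent on C7 is isopropyl in the isopropyl member and vinyl in the vinyl member. The ketone partner is isopropyl vinyl ketone in the isopropyl member and divinyl ketone in the vinyl member. In both, C9, C6, C7 and O8 make up the heterodiene, with C9 a methylene end and O8 the carbonyl oxygen. The alkene in both is cyclopropene, its double bond joining C4 and C3. Two bonds form: C9-C4 and O8-C3. C9-C6, C7-O8 and C4-C3 each drop to a single bond, and C6-C7 rises to a double bond. C7 forms no new bond to another atom. It is bonded directly to O8, which does form one. The changed group therefore sits next to an atom that gains a bond, on an inner atom of the heterodiene. Each product is a six-membered ring of O8, C7, C6, C9, C4 and C3, with a three-membered ring fused along C4-C3 and the isopropyl or vinyl group on C7.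

A barrier means, for both members, the height above the separated molecules; no structure is optimised anew for the other kind of energy: geometries and harmonic frequencies are those of B3LYP-D3(BJ)/def2-SVP; the level B3LYP-D3(BJ)/def2-SVP and the gas phase apply to every barrier here; which barrier is the lower is said only for gaps over 1.0 kcal/mol; the free energies are for 298.15 K, each molecule taken as an ideal gas at 1 atm; two freely moving molecules have become one body at the saddle point, which trades translation and rotation for vibration, and the free energy counts this trade where the electronic energy does not.

In electronic energy one finds a barrier of 5.3 kcal/mol for the isopropyl member and of 4.3 kcal/mol for the vinyl member; with 1.0 kcal/mol between the two, the barriers are too close to call.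

The isopropyl member comes to a barrier of 19.4 kcal/mol in free energy, the vinyl member to one of 18.0 kcal/mol; the vinyl member's is the lower by 1.4 kcal/mol.

From electronic energy to free energy the isopropyl member's barrier moves by +14.1 kcal/mol and the vinyl member's by +13.7 kcal/mol; the gap, the vinyl member's barrier less the isopropyl member's, goes from -1.0 kcal/mol to -1.4 kcal/mol: a move of 0.4 kcal/mol.

For the 110 pairs counted in this class, which 138 reactions make up, the median size of a barrier's move is 14.5 kcal/mol, that of a gap's move 0.2 kcal/mol; 0.4 kcal/mol or less is the move of eight gaps in ten; where the gap is called in electronic energy, in 65 pairs, the order holds in free energy in 64, turns in none and is too close to call in 1; this pair is one of those counted.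

If a further pair of this class is in question, the gap in electronic energy carries over to free energy as it is, within 0.4 kcal/mol in eight cases of ten; the barriers themselves move at least twice as far: 14.5 kcal/mol in the median against 0.2 kcal/mol; how true the harmonic treatment is lies outside these numbers.

This pair's gap moves by 0.4 kcal/mol, within the allowance of 0.4 kcal/mol; in electronic energy the two are too close to call; in free energy the vinyl member has the lower barrier.

How often such an estimate holds was counted on some computed cases of the class; for further cases it may hold less often.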